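`c1cncc([C:5]2=[CH:9][CH2:3][CH2:8]2)c1`

The bonds that have to change are C8-C3, C8-C5, C9-C3 and C5-C9, in `c1cncc([C:5]2=[CH:9][CH2:3][CH2:8]2)c1>>c1cncc([C:5]([CH:9]=[CH2:3])=[CH2:8])c1`. As drawn, from left to right, this step is an electrocyclic ring opening of a cyclobutene.

The starting molecule, `[CH:9]1=[C:5](c2cccnc2)[CH2:8][CH2:3]1`, is a cyclobutene with a pyridine ring attached. Going round the four-membered ring, the carbons run C5, C9, C3, C8 and back to C5. C5 and C9 share the one double bond of that ring. C3 and C8 are the two methylene carbons, joined to each other by a single bond, and each carries two hydrogens. C9 carries one hydrogen. C5 carries none: its outside substituent is the pyridine ring, attached through the pyridine carbon next but one to the nitrogen. None of the bonds of the pyridine ring is among those that change, the nitrogen carries no formal charge, and the molecule is neutral as drawn.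

Now the changes, bond by bond. C8-C3 breaks, and with it the four-membered ring opens. C5-C9 drops to a single bond. C8-C5 rises to a double bond. C9-C3 rises to a double bond as well. No new bond forms between atoms that were unconnected, and no hydrogen changes its carbon.

What is new in `[CH2:3]=[CH:9][C:5](=[CH2:8])c1cccnc1` is an open chain with two double bonds, C8-C5 and C9-C3, linked through C5-C9. C5 now bears the pyridine ring and the methylene end C8, and C9 bears the methylene end C3.

Geometries from B3LYP-D3(BJ)/def2-SVP; on them electronic energies in the gas phase, barriers from the reactant at its lowest located minimum. From B3LYP-D3(BJ)/def2-SVP to B3LYP-D3(BJ)/def2-TZVP this step's barrier goes from 35.4 kcal/mol to 33.1 kcal/mol: by -2.3 kcal/mol. Of its class 208 steps are computed alike: for them that move has a median of -2.1 kcal/mol, and eight of ten lie between -2.4 kcal/mol and -1.6 kcal/mol: this step lies inside that span. For a next step of this class computed alike: add the class's median to the barrier at B3LYP-D3(BJ)/def2-SVP and allow for 0.5 kcal/mol: so near the sum came to the barrier at B3LYP-D3(BJ)/def2-TZVP in eight of ten or more of these steps. Held against this step: the sum, 33.3 kcal/mol, lies 0.2 kcal/mol from the barrier at B3LYP-D3(BJ)/def2-TZVP, 33.1 kcal/mol: inside the allowance.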